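"Which barrier belongs to which of the four ways these two molecules can join, and what goes along with it?" That is a good question, and the answer starts from the drawings, before any energy comes in. The first molecule is `Cl[C:5]1=[CH:3]C[CH:7]=[CH:8]1`, a five-membered ring with two carbon-carbon double bonds. Chlorine sits on C5, and C5 is bonded to C3 and C8. The ring carbons C3 and C7 each carry one hydrogen and are linked through a methylene group. The second molecule is `C/[N:9]=[CH:1]/c1cccc(C#N)c1`, an imine. Its carbon C1 carries an aryl ring with a cyano group, and its nitrogen N9 carries a methyl group.

Now the fork. Two new bonds form on every path, and at each transition state the reacting atoms make a ring of six atoms. The meta paths form C3-C1 and C7-N9. The para paths form C7-C1 and C3-N9. Each of these two pairings comes under two names, endo and exo. On all four paths C5-C8 rises to a double bond, while C3-C5, C7-C8 and C1-N9 each drop to a single bond. The endo meta path ends at `CN1[C@@H]2C=C(Cl)[C@@H](C2)[C@@H]1c1cccc(C#N)c1` and the exo meta path at `CN1[C@H]2C=C(Cl)[C@H](C2)[C@@H]1c1cccc(C#N)c1`. The exo para path ends at `CN1[C@@H]2C[C@@H](C=C2Cl)[C@@H]1c1cccc(C#N)c1` and the endo para path at `CN1[C@H]2C[C@H](C=C2Cl)[C@@H]1c1cccc(C#N)c1`.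

From these structures the forecaster reasoned that the cyano group would pull electron density out of the carbon-nitrogen double bond and that C1 would be the more electrophilic end. The forecaster reasoned that chlorine would push electron density toward C3, and it reasoned that C3 would be the richer terminus. The forecaster judged that C3 would be best matched with C1. A para path should pair C3 with N9 and leave C7 to reach C1, and the forecaster judged that this would be a mismatch. The forecaster expected that both meta paths would have barriers below both para paths. On an endo path the aryl ring should interact with the forming ring, and the forecaster expected that endo would lie below exo in each orientation. It expected that the split between meta and para would be larger than the split between endo and exo.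

The level is ωB97M-V/def2-TZVP//B3LYP-D3(BJ)/def2-SVP in the gas phase, the energies are given in electronic energy and a barrier is counted from the separated molecules, unless something else is named. The blind forecast that the barriers would rise in the order the endo meta path, the exo meta path, the endo para path and the exo para path does not hold: in rising order of the barrier in electronic energy above the separated molecules at ωB97M-V/def2-TZVP//B3LYP-D3(BJ)/def2-SVP in the gas phase: the exo meta path, 21.7 kcal/mol, and the exo para path, 22.6 kcal/mol, about the same; the endo meta path, 24.0 kcal/mol; the endo para path, 25.2 kcal/mol.

For the two exo paths, the barrier in electronic energy above the separated molecules at ωB97M-V/def2-TZVP//B3LYP-D3(BJ)/def2-SVP in the gas phase of the exo para path and that of the exo meta path lie 0.9 kcal/mol apart, which counts as about the same, and the exo meta path and the exo para path lie too close to name a winner. On the meta side, the barrier in electronic energy above the separated molecules at ωB97M-V/def2-TZVP//B3LYP-D3(BJ)/def2-SVP in the gas phase of the endo meta path lies 2.3 kcal/mol above that of the exo meta path. The remaining endo path enters the same way: the barrier in electronic energy above the separated molecules at ωB97M-V/def2-TZVP//B3LYP-D3(BJ)/def2-SVP in the gas phase of the endo para path lies 3.5 kcal/mol above that of the exo meta path. The series as a whole has a range of 3.5 kcal/mol between the lowest and the highest value of the barrier in electronic energy above the separated molecules at ωB97M-V/def2-TZVP//B3LYP-D3(BJ)/def2-SVP in the gas phase in the series.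

What do the four transition states look like, one path at a time? The bond orders are of Wiberg's kind, in the IAO basis and the charges are IAO charges, at B3LYP-D3(BJ)/def2-SVP. The transition state is central in all four paths. Take the endo meta path to begin with: the two forming bonds have made 45% of their change in bond order on average at the transition state of the endo meta path. Its saddle point has a synchronicity of 0.75 at the transition state of the endo meta path, and C7-N9 is further along than C3-C1 at the transition state of the endo meta path. Next comes the exo meta path, where the two forming bonds have made 45% of their change in bond order on average at the transition state of the exo meta path. The same saddle point has a synchronicity of 0.94 at the transition state of the exo meta path. On the para side, the two forming bonds have made 44% of their change in bond order on average at the transition state of the exo para path. That structure has a synchronicity of 0.89 at the transition state of the exo para path. The last of the four follows the same reading: the two forming bonds have made 45% of their change in bond order on average at the transition state of the endo para path. Here the calculation arrives at a synchronicity of 0.85 at the transition state of the endo para path.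

The geometry's own level can be read beside these paths too. For the meta pairing on its exo path it comes to a 16.7 kcal/mol barrier in electronic energy above the separated molecules at B3LYP-D3(BJ)/def2-SVP in the gas phase on the exo meta path. The exo para path has a 16.9 kcal/mol barrier in electronic energy above the separated molecules at B3LYP-D3(BJ)/def2-SVP in the gas phase on the exo para path. The endo paths show a 17.5 kcal/mol barrier in electronic energy above the separated molecules at B3LYP-D3(BJ)/def2-SVP in the gas phase on the endo meta path and a 19.4 kcal/mol barrier in electronic energy above the separated molecules at B3LYP-D3(BJ)/def2-SVP in the gas phase on the endo para path.

Four products stand at the ends of these paths, and in rising order of the reaction energy in electronic energy between the separate, relaxed molecules of the two sides at ωB97M-V/def2-TZVP//B3LYP-D3(BJ)/def2-SVP in the gas phase: the exo para path, -18.5 kcal/mol, and the exo meta path, -18.4 kcal/mol, about the same; the endo meta path, -16.7 kcal/mol, and the endo para path, -16.4 kcal/mol, about the same. Does the reaction energy go along with the barrier here?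

Among the four paths, in every pair that differs in both, the lower barrier in electronic energy above the separated molecules at ωB97M-V/def2-TZVP//B3LYP-D3(BJ)/def2-SVP in the gas phase goes with the lower reaction energy between the separate, relaxed molecules of the two sides; in one further pair the barrier differs though the reaction energy does not.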